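`Br[C:4](=[CH2:3])[CH:9]=[O:8].CCO[CH:6]=[CH2:1]`

The new bonds are C3-C6 and O8-C1 in this reaction: `Br[C:4](=[CH2:3])[CH:9]=[O:8].CCO[CH:6]=[CH2:1]>>CCO[C@@H:6]1[CH2:3][C:4](Br)=[CH:9][O:8][CH2:1]1`. The step drawn here, read from left to right, is a hetero-Diels-Alder reaction of a heterodiene with an alkene.

What are the two molecules on the left? `[CH2:3]=[C:4](Br)[CH:9]=[O:8]` is an unsaturated aldehyde. Its methylene carbon C3 is double-bonded to C4, C4 carries a bromine and is joined to C9, and C9 bears one hydrogen and is double-bonded to O8. The chain C3, C4, C9, O8 is the heterodiene. `[CH2:1]=[CH:6]OCC` is ethyl vinyl ether. Its carbon C6 carries the ethoxy group and one hydrogen and is double-bonded to the methylene carbon C1.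

What stands on the right? `CCO[C@H:6]1[CH2:1][O:8][CH:9]=[C:4](Br)[CH2:3]1` is one molecule with a six-membered ring of five carbons and one oxygen, in the sequence C6, C3, C4, C9, O8, C1. The bromine stands on C4, and the ethoxy group stands on C6, a stereocentre in the drawing.

Which ends meet? C3-C6 joins the methylene end of the aldehyde to the ethoxy-bearing carbon of the ether. O8-C1 joins the aldehyde oxygen to the methylene end of the ether.

What becomes of the double bonds? C3-C4 drops to a single bond, C9-O8 drops to a single bond, and C6-C1 drops to a single bond. C4-C9 rises to a double bond.

Both levels are run on one set of geometries, from B3LYP-D3(BJ)/def2-SVP; reaction energies are differences between the separate, relaxed molecules of the two sides; electronic energies in the gas phase are used throughout.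

This step's reaction energy is -28.0 kcal/mol at B3LYP-D3(BJ)/def2-SVP and -21.2 kcal/mol at B3LYP-D3(BJ)/def2-TZVP; that is a shift of +6.8 kcal/mol.

Among the 174 steps counted for this class, the shift has its median at +7.1 kcal/mol; +6.6 kcal/mol to +7.9 kcal/mol holds eight of ten; among those counted, this step lies inside that span.

For a further step in this class, the class's rule gives its reaction energy at B3LYP-D3(BJ)/def2-TZVP as the one at B3LYP-D3(BJ)/def2-SVP plus 7.1 kcal/mol, with a margin of 0.8 kcal/mol, that span's farthest reach from its median; the margin tells how well the one level can stand in for the other in this class, not how accurate either is.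

Worked on this step, -28.0 kcal/mol plus 7.1 kcal/mol makes -20.9 kcal/mol; at B3LYP-D3(BJ)/def2-TZVP the calculation gives -21.2 kcal/mol; the difference, 0.3 kcal/mol, is inside the margin.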